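Both reactions start from the furan `CO[c:5]1[cH:4][cH:8][cH:2]o1`, which has a methoxy group on C5, and differ only in the aldehyde: `O=CC(F)F` in the difluoromethyl member, `O=Cc1ncco1` in the oxazol-2-yl member. With labels on the reacting atoms, the two reactions are drawn as `CO[c:5]1o[cH:2][cH:8][cH:4]1.FC(F)[CH:1]=[O:9]>>CO[C@:5]12O[C@H:2]([CH:8]=[CH:4]1)[C@@H:1](C(F)F)[O:9]2` and `CO[c:5]1o[cH:2][cH:8][cH:4]1.c1coc([CH:1]=[O:9])n1>>CO[C@:5]12O[C@H:2]([CH:8]=[CH:4]1)[C@@H:1](c1ncco1)[O:9]2`. Two bonds form, C2-C1 and C5-O9. C1 is the carbonyl carbon and carries the group that varies, so the change sits on an atom that gains a bond. In the drawn product C1-O9 is a single bond, C2-C8 and C4-C5 have dropped to single bonds, and C8-C4 has risen to a double bond. At both exo transition states the reacting atoms form a ring of six atoms.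

The forecaster reasoned that the barrier should depend mainly on how electrophilic the aldehyde carbon is. The difluoromethyl group was expected to withdraw electrons inductively and leave the carbonyl unconjugated. The oxazol-2-yl group should also withdraw through its ring nitrogen, but its conjugation should stabilise the aldehyde before reaction. The forecaster expected the lower barrier for the difluoromethyl member and guessed a size for the gap between the two.

Unless something else is named, an energy here is an electronic energy at ωB97M-V/def2-TZVP on geometries from B3LYP-D3(BJ)/def2-SVP in the gas phase and a barrier is counted from the separated molecules. On the order of the two barriers, the blind forecast that the difluoromethyl member would have the lower barrier holds: the barrier in electronic energy above the separated molecules at ωB97M-V/def2-TZVP//B3LYP-D3(BJ)/def2-SVP in the gas phase for the oxazol-2-yl member, 12.2 kcal/mol, is higher than that for the difluoromethyl member, 7.9 kcal/mol. The blind forecast of 3.0 kcal/mol for the gap by which the difluoromethyl member would lie below the other, both barriers taken in electronic energy above the separated molecules at ωB97M-V/def2-TZVP//B3LYP-D3(BJ)/def2-SVP in the gas phase, came out 1.3 kcal/mol too small, which counts as a hit. In the calculation, the barrier in electronic energy above the separated molecules at ωB97M-V/def2-TZVP//B3LYP-D3(BJ)/def2-SVP in the gas phase of the oxazol-2-yl member lies 4.3 kcal/mol above that of the difluoromethyl member.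

Charges are IAO charges and bond orders are Wiberg bond orders in the IAO basis, at B3LYP-D3(BJ)/def2-SVP. The bond to look at next is C2-C1, with the varied group on its end C1. The two members are about the same in the C2-C1 distance, the charge on C2, the charge on C5 and the charge on C1, all at the transition state. On the place of the saddle point along the path, the transition state is central in both members. The other forming bond, C5-O9, joins the carbonyl oxygen to the carbon that bears the methoxy group. C5-O9 at the transition state of the oxazol-2-yl member, 2.07 Å, is shorter than that bond at the transition state of the difluoromethyl member, 2.22 Å. Comparing the two forming bonds inside each structure, at the transition state of the difluoromethyl member, C5-O9 is less advanced than C2-C1, and C2-C1 is further along than C5-O9 at the transition state of the oxazol-2-yl member. At the carbonyl oxygen itself, the charge on O9 at the transition state of the difluoromethyl member, -0.56 e, is more negative than that at the transition state of the oxazol-2-yl member, -0.53 e. At the product end of the step, the reaction energy in electronic energy between the separate, relaxed molecules of the two sides at ωB97M-V/def2-TZVP//B3LYP-D3(BJ)/def2-SVP in the gas phase for the oxazol-2-yl member, -7.0 kcal/mol, is higher than that for the difluoromethyl member, -13.1 kcal/mol.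

Does the C5-O9 distance at the transition state go along with the barrier here?

In this pair the lower barrier in electronic energy above the separated molecules at ωB97M-V/def2-TZVP//B3LYP-D3(BJ)/def2-SVP in the gas phase goes with the longer C5-O9 distance at the transition state.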